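Which bonds have to be made and broken in `O=[C:4]([CH:2]=[N+:1]=[N-:5])[CH2:3]CC(F)(F)F>>[N:5]#[N:1].O=[C:4]=[CH:2][CH2:3]CC(F)(F)F`? C3-C2 has to form, and both C3-C4 and C2-N1 have to break. As drawn, from left to right, this step is a Wolff rearrangement.

Now look at the left side with me, and read the chain from its diazo end. You find the formal negative charge on the terminal nitrogen, N5, and the formal positive charge on the inner nitrogen, N1. N1 is bonded to C2, a carbon that bears one hydrogen. C2 is bonded to C4, the carbonyl carbon, which holds its oxygen by a double bond. What else sits on C4? C3, a methylene carbon, and from C3 a second methylene carbon runs on to the trifluoromethyl group. That tail carries no labels, and none of its bonds is on your list of changes.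

What does the change ask of each reacting atom? C2 has to part from N1 and take on C3. C3 keeps its two hydrogens and its tail, and it exchanges one carbon neighbour, C4, for another, C2.

On the right you have two molecules. N1 and N5 leave as `N#N`, joined by a triple bond where the reactant has a double bond. The other product is the ketene `O=[C:4]=[CH:2][CH2:3]CC(F)(F)F`: C4-C2 rises to a double bond, C4 now bears the oxygen and C2 alone, and C2 bears its hydrogen and C3. Neither product carries a formal charge.

On geometries from B3LYP-D3(BJ)/def2-SVP throughout: electronic energies in the gas phase, with barriers from the reactant at its lowest located minimum. From M06-2X/def2-TZVP to ωB97M-V/def2-TZVP this step's barrier goes from 39.0 kcal/mol to 34.8 kcal/mol: by -4.2 kcal/mol. In its class, 97 steps computed alike, the same change comes to -4.0 kcal/mol in the median and to between -4.3 kcal/mol and -3.7 kcal/mol in eight of ten: this step lies inside that span. A next step of this class computed alike: its barrier at M06-2X/def2-TZVP plus the class's median, give or take 0.3 kcal/mol, is what to expect at ωB97M-V/def2-TZVP: it held in eight of ten or more of these steps. For this step the sum is 35.0 kcal/mol and the barrier at ωB97M-V/def2-TZVP 34.8 kcal/mol: 0.2 kcal/mol apart, within the allowance.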